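`C/[C:8]([CH3:5])=[C:4](\C)[C:1](c1ccccc1)=[O:9]`

Let us put on the board the two bonds this step is about, H5-O9 and H5-C5, and under them the reaction itself: `C/[C:8]([CH3:5])=[C:4](\C)[C:1](c1ccccc1)=[O:9]>>C[C:8](=[CH2:5])/[C:4](C)=[C:1](/c1ccccc1)[OH:9]`. H5 starts on the methyl carbon C5 and ends on the carbonyl oxygen O9, so H5-C5 breaks and H5-O9 forms. The heavy atoms between them have to reorganise as well: C5-C8 rises to a double bond, C8-C4 drops to a single bond, C4-C1 rises to a double bond and C1-O9 drops to a single bond. C1 keeps its phenyl ring throughout, and C4 and C8 each keep a methyl group. The step drawn here, read from left to right, is a [1,5] sigmatropic shift of hydrogen from a methyl group, cis to the carbonyl group, to the oxygen of an enone or enal, giving a dienol.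

We take the saddle point and the minima on both sides as optimised at B3LYP-D3(BJ)/def2-SVP in the gas phase; every other level on our list is a single point on those structures. How high is the saddle point? What does each of the other levels make of it, and how far does each stand from the level of the geometry? Unless something else is named, an energy here is an electronic energy at B3LYP-D3(BJ)/def2-SVP in the gas phase and a barrier is counted from the reactant at its lowest located minimum.

With that settled, the level of the geometry puts this step at a barrier of 28.2 kcal/mol at B3LYP-D3(BJ)/def2-SVP in the gas phase, in electronic energy, above the reactant at its lowest located minimum. Our next line on the board carries a barrier of 29.9 kcal/mol at B3LYP-D3(BJ)/def2-TZVP//B3LYP-D3(BJ)/def2-SVP in the gas phase, in electronic energy, above the reactant at its lowest located minimum. Now a second functional, on the basis set of the geometry, brings a barrier of 26.6 kcal/mol at PBE0-D3(BJ)/def2-SVP//B3LYP-D3(BJ)/def2-SVP in the gas phase, in electronic energy, above the reactant at its lowest located minimum. Then comes a barrier of 32.2 kcal/mol at ωB97M-V/def2-TZVP//B3LYP-D3(BJ)/def2-SVP in the gas phase, in electronic energy, above the reactant at its lowest located minimum. Two lines remain, and the first of them holds a barrier of 32.5 kcal/mol at ωB97X-D/6-311+G(d,p)//B3LYP-D3(BJ)/def2-SVP in the gas phase, in electronic energy, above the reactant at its lowest located minimum. The list closes with a barrier of 32.2 kcal/mol at ωB97X-D/def2-TZVP//B3LYP-D3(BJ)/def2-SVP in the gas phase, in electronic energy, above the reactant at its lowest located minimum.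

The other end of the path has its own question: what separates `CC(C)=C(C)C(=O)c1ccccc1` from the dienol `C=C(C)/C(C)=C(\O)c1ccccc1`? The level of the geometry puts there a reaction energy of 11.3 kcal/mol at B3LYP-D3(BJ)/def2-SVP in the gas phase, in electronic energy, between the reactant and the product, each at its lowest located minimum. Beside it we write a reaction energy of 10.9 kcal/mol at B3LYP-D3(BJ)/def2-TZVP//B3LYP-D3(BJ)/def2-SVP in the gas phase, in electronic energy, between the reactant and the product, each at its lowest located minimum. The next line has a reaction energy of 10.6 kcal/mol at PBE0-D3(BJ)/def2-SVP//B3LYP-D3(BJ)/def2-SVP in the gas phase, in electronic energy, between the reactant and the product, each at its lowest located minimum. After that stands a reaction energy of 10.8 kcal/mol at ωB97M-V/def2-TZVP//B3LYP-D3(BJ)/def2-SVP in the gas phase, in electronic energy, between the reactant and the product, each at its lowest located minimum. The two remaining lines hold a reaction energy of 12.0 kcal/mol at ωB97X-D/6-311+G(d,p)//B3LYP-D3(BJ)/def2-SVP in the gas phase, in electronic energy, between the reactant and the product, each at its lowest located minimum and a reaction energy of 11.8 kcal/mol at ωB97X-D/def2-TZVP//B3LYP-D3(BJ)/def2-SVP in the gas phase, in electronic energy, between the reactant and the product, each at its lowest located minimum.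

Back to the saddle point, and to the distance of each level from the level of the geometry, in the order we used a moment ago. From B3LYP-D3(BJ)/def2-SVP to B3LYP-D3(BJ)/def2-TZVP//B3LYP-D3(BJ)/def2-SVP the barrier, counted from the reactant at its lowest located minimum, rises by 1.7 kcal/mol; both barriers are in electronic energy in the gas phase. From B3LYP-D3(BJ)/def2-SVP to PBE0-D3(BJ)/def2-SVP//B3LYP-D3(BJ)/def2-SVP the barrier, counted from the reactant at its lowest located minimum, falls by 1.6 kcal/mol; both barriers are in electronic energy in the gas phase. Turning to the remaining three, from B3LYP-D3(BJ)/def2-SVP to ωB97M-V/def2-TZVP//B3LYP-D3(BJ)/def2-SVP the barrier, counted from the reactant at its lowest located minimum, rises by 4.0 kcal/mol; both barriers are in electronic energy in the gas phase. On the next line, from B3LYP-D3(BJ)/def2-SVP to ωB97X-D/6-311+G(d,p)//B3LYP-D3(BJ)/def2-SVP the barrier, counted from the reactant at its lowest located minimum, rises by 4.3 kcal/mol; both barriers are in electronic energy in the gas phase. And for the entry that closes our list, from B3LYP-D3(BJ)/def2-SVP to ωB97X-D/def2-TZVP//B3LYP-D3(BJ)/def2-SVP the barrier, counted from the reactant at its lowest located minimum, rises by 4.0 kcal/mol; both barriers are in electronic energy in the gas phase.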